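`Cl[C:4]([CH:8]=[C:9]=[O:5])=[O:6].FC(F)(F)[C:10]#[CH:1]>>FC(F)(F)[c:10]1[o:6][c:4](Cl)[cH:8][c:9](=[O:5])[cH:1]1`

`Cl[C:4]([CH:8]=[C:9]=[O:5])=[O:6].Cl[C:10]#[CH:1]>>Cl[c:4]1[cH:8][c:9](=[O:5])[cH:1][c:10](Cl)[o:6]1`

One class holds both reactions shown: taken from left to right as drawn, either one is a [4+2] cycloaddition of an alpha-oxoketene with an alkyne to a 4H-pyran-4-one.

The trifluoromethyl member and the chloro member have the same alpha-oxoketene on the left-hand side, and beside it in each stands a terminal alkyne, with its hydrogen on C1 and a group on C10. The right-hand side of each is a single molecule, a six-membered ring with one oxygen in it. Two bonds form in both reactions, O6-C10 and C9-C1, and these close the ring. O6, the oxygen of the acid chloride carbonyl on the left, is the ring oxygen on the right, and C9, the central ketene carbon, is the ring ketone carbon bearing O5. No pair of atoms bonded on the left is parted on the right. O6-C4 drops to a single bond, C8-C9 drops to a single bond, and C4-C8 rises to a double bond. C10-C1, a triple bond on the left, is a double bond on the right. The one group changed from member to member is the one on C10: a trifluoromethyl group in the trifluoromethyl member, a chlorine in the chloro member, apart from the chlorine on C4 that both carry. On the left-hand side this group sits on an alkyne carbon whose bonds change. On the right-hand side it sits on that atom still, a ring carbon joined to O6 through one of the new bonds.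

The four reaction energies are electronic energies, computed for the gas phase; the same structures, those optimised at B3LYP-D3(BJ)/def2-SVP, are used at both levels; reaction energies are ranked with their signs, the more negative being the lower, and not ranked at 1.0 kcal/mol or less apart; right-hand side less left-hand side, taken between the separate, relaxed molecules of the two sides: that is either member's reaction energy.

The trifluoromethyl member's reaction energy at M06-2X/def2-TZVP amounts to -49.0 kcal/mol, the chloro member's to -50.6 kcal/mol; the two differ by 1.6 kcal/mol, with the chloro member the lower.

The trifluoromethyl member has a reaction energy of -48.4 kcal/mol at ωB97M-V/def2-TZVP, the chloro member one of -51.1 kcal/mol; the two differ by 2.7 kcal/mol, with the chloro member the lower.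

Run the chloro member's reaction forwards and the trifluoromethyl member's backwards, on paper: the energy of that exchange is the chloro member's reaction energy less the trifluoromethyl member's.

From M06-2X/def2-TZVP to ωB97M-V/def2-TZVP, +0.6 kcal/mol is the shift of the trifluoromethyl member's reaction energy and -0.5 kcal/mol that of the chloro member's; the difference between the two changes by 1.1 kcal/mol, from -1.6 kcal/mol to -2.7 kcal/mol.

For this class the count runs over 333 pairs, which draw on 229 reactions: by size, reaction energies shift by 0.5 kcal/mol in the median and differences change by 0.3 kcal/mol; eight in ten differences change by no more than 0.6 kcal/mol; of 214 pairs with a lower member at M06-2X/def2-TZVP, that member is still the lower at ωB97M-V/def2-TZVP in 202, the other one in none, and the call is too close in 12; this pair was itself counted.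

For one more pair from the class, the difference at M06-2X/def2-TZVP is kept as the estimate at ωB97M-V/def2-TZVP, with 0.6 kcal/mol either way covering eight cases out of ten; in 202 of the 214 ranked pairs the lower member stays the same; one reaction energy alone shifts by 0.5 kcal/mol in the median, more than the 0.3 kcal/mol of a difference but short of double; what is measured is the change of level, not the error of either level.

For this pair the rule is off by 1.1 kcal/mol, a miss outside the 0.6 kcal/mol that covers eight pairs in ten; and the chloro member keeps the lower reaction energy from M06-2X/def2-TZVP to ωB97M-V/def2-TZVP.

How often such an estimate holds was counted on some computed cases of the class; for further cases it may hold less often.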